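State which bonds change in the step below, where its transition state lies and how high its barrier stands.

As drawn in `CC[C:5](=[C:4]=[O:7])[C:2](C)=[O:1].[CH:9]#[CH:3]>>CC[c:5]1[c:4](=[O:7])[cH:3][cH:9][o:1][c:2]1C`, C5 carries an ethyl group and is doubly bonded to the ketene carbon C4, which bears O7. C5 is also bonded to C2, which carries a methyl group and the carbonyl oxygen O1. In the other partner, C3 and C9 each carry one hydrogen. As drawn, from left to right, this step is a [4+2] cycloaddition of an alpha-oxoketene with an alkyne to a 4H-pyran-4-one. Two bonds form, O1-C9 and C4-C3. The ring of the drawn product has six atoms. In that product the ethyl group stays on C5, the methyl group stays on C2 and O7 stays on C4, while O1 links C2 to C9.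

The forecaster pictured O1, C2, C5 and C4 as a four-atom oxadiene, with the alkyne supplying C3 and C9. The forecaster reasoned that closing the ring would give the product at once. The forecaster judged C4 to be the most electrophilic site of the system. The forecaster argued that O1 would engage only as a lone-pair terminus, and that a nucleophilic pi bond would reach C4 well before O1. It expected C4-C3 to change before O1-C9, in a single event with one transition state. The forecaster judged the alkyne a poor partner, since it would have to bend its linear geometry to bond. The forecaster concluded that the barrier should carry that cost. The forecaster expected a central transition state, with the ring still open at the oxygen end.

For the numbers that follow, the level is B3LYP-D3(BJ)/def2-SVP in the gas phase and the energies are given in electronic energy, unless something else is named; a barrier is counted from the complex of the two partners. Throughout, bond orders are Wiberg bond orders in the IAO basis.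

Take the two pairs O1, C9 and C4, C3: 2% into the stretch of the path in which the bonds change, the electronic energy at B3LYP-D3(BJ)/def2-SVP in the gas phase stands at 14.7 kcal/mol above the complex of the two partners; O1-C9 is 2.40 Å long (bond order 0.05), C4-C3 is 2.46 Å long (0.08).

Where does the transition state lie? The transition state comes at 32% of the stretch of the path in which the bonds change. The blind forecast that the transition state would be central does not hold: judged by how far the bond changes have come at the transition state, 23% on average (under 40% early, over 60% late), the transition state is early; the per cent of the stretch says where it lies on the way, which is another measure.

How high does the climb go? It comes out as a 27.1 kcal/mol barrier in electronic energy above the complex of the two partners at ωB97M-V/def2-TZVP//B3LYP-D3(BJ)/def2-SVP in the gas phase. The path itself has a 21.2 kcal/mol barrier in electronic energy above the complex of the two partners at B3LYP-D3(BJ)/def2-SVP in the gas phase. The blind forecast of 27.0 kcal/mol for the barrier in electronic energy above the complex of the two partners at B3LYP-D3(BJ)/def2-SVP in the gas phase lies 5.8 kcal/mol over the calculated value.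

On the sequence of the two new bonds, the blind forecast that C4-C3 would change before O1-C9 along the path has the numbers leaning its way: the bond orders put C4-C3 ahead, though the lead is not wide enough on every measure for a firm call. As for the shape of the path, the forecast that the path would run in one stage holds: the path has a single stage.

O1-C9 and C4-C3 are the bonds to read again: 74% into the stretch of the path in which the bonds change, the electronic energy at B3LYP-D3(BJ)/def2-SVP in the gas phase stands at 14.4 kcal/mol below the complex of the two partners; O1-C9 is 1.76 Å long (bond order 0.79), C4-C3 is 1.62 Å long (0.90).

The point at 74% of that stretch is not the path's end: its energy stands 48.4 kcal/mol above the minimum at the product end of the path. The calculation gives a reaction energy in electronic energy between the minima at the two ends of the path at B3LYP-D3(BJ)/def2-SVP in the gas phase that comes to -62.8 kcal/mol.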